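In `CC(=O)[N-:5][N+:4](C)=[CH2:2].C1CC1[CH:3]=[CH2:7]>>CC(=O)[N:5]1[N:4](C)[CH2:2][CH2:7][C@@H:3]1C1CC1`, the bonds to be made are C2-C7 and N5-C3. The step drawn here, read from left to right, is a 1,3-dipolar cycloaddition of an azomethine imine to an alkene.

What are the two molecules on the left? The azomethine imine `CC(=O)[N-:5][N+:4](C)=[CH2:2]` offers a three-atom chain of C2, N4 and N5. N4 bears the formal positive charge and a methyl group, and a double bond joins it to C2, a methylene end. N5 bears the formal negative charge and an acetyl group. The alkene `C1CC1[CH:3]=[CH2:7]` has its double bond between C3 and C7. C7 is a methylene end, and C3 bears the cyclopropyl group.

What stands on the right? One molecule, `CC(=O)[N:5]1[N:4](C)[CH2:2][CH2:7][C@@H:3]1C1CC1`, with a five-membered ring. C2-C7 forms one link of that ring, joining the methylene end of the azomethine imine to the methylene end of the alkene. N5-C3 closes it, joining the nitrogen with the acetyl group to the carbon with the cyclopropyl group.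

Which bonds are lost? No pair of atoms comes apart: C2-N4 drops to a single bond, and C7-C3 drops to a single bond.

What becomes of the formal charges and of C3? On the right, N4 and N5 are both drawn neutral. C3 is a stereocentre there, drawn with one configuration.

The class is one in which two molecules become one; for both reaction energies the reactant side's energy is taken off the product side's: a difference between the separate, relaxed molecules of the two sides; everything here is at B3LYP-D3(BJ)/def2-SVP in the gas phase, the geometries and harmonic frequencies too. This step's reaction energy: -50.3 kcal/mol in electronic energy, -45.4 kcal/mol with zero-point energy; the correction is +4.9 kcal/mol. Every vibration keeps some energy even at absolute zero, its zero-point energy; one molecule made from two has more vibrations than the two had together. Class aside, over 22,029 computed steps in which two molecules become one, none larger than 28 non-hydrogen atoms, the correction has a median of +4.5 kcal/mol, and four in five lie between +3.4 kcal/mol and +5.6 kcal/mol; for a similar step of a class not counted here: add 4.5 kcal/mol to its electronic reaction energy; margin 1.1 kcal/mol. That count is mostly of cycloadditions, though, and a whole class of any kind can lie outside its margin. Counting this class alone, 238 steps give a median correction of +4.7 kcal/mol, four in five between +4.3 kcal/mol and +5.1 kcal/mol; this step's own correction lies inside that range. The class's rule gives a further step's reaction energy with zero-point energy as its electronic reaction energy plus 4.7 kcal/mol, give or take 0.4 kcal/mol, as far as that range reaches from the median; such a margin covers the correction alone and says nothing of how accurate either reaction energy is. For this step the count of molecules alone leads to -45.8 kcal/mol, the calculation to -45.4 kcal/mol: a gap of 0.4 kcal/mol, inside the count's margin of 1.1 kcal/mol. With the class known, -50.3 kcal/mol plus 4.7 kcal/mol comes to -45.6 kcal/mol, which leaves 0.2 kcal/mol to the computed -45.4 kcal/mol, inside the class's margin of 0.4 kcal/mol; here the class's rule comes nearer.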